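Which groups sit at the reacting atoms of `COC[N:8]=[N+:4]=[N-:6].c1coc(C[C:2]#[CH:5])n1>>COC[n:8]1[n:4][n:6][cH:5][c:2]1Cc1ncco1`? N8, the azide nitrogen bonded to carbon, bears a methoxymethyl group. C2, the inner carbon of the alkyne, bears a methylene linked to an oxazole ring at the ring carbon between oxygen and nitrogen. C5, the end carbon of the alkyne, bears hydrogen, and N6, the far end of the azide, bears no group.

The step drawn here, read from left to right, is a 1,3-dipolar cycloaddition of an azide to an alkyne.

What are the molecules on each side? On the left stand two: methoxymethyl azide, a chain N8, N4, N6 with a formal positive charge on N4 and a formal negative charge on N6, and the alkyne, whose C2-C5 is a triple bond. On the right stands one molecule, a triazole with five ring atoms and no formal charges.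

Which bonds are new? Two bonds form: N8-C2 and N6-C5. They close the triazole ring, with N4 between N8 and N6.

Where do the old bonds of the azide and the alkyne stand on the right? N4-N6, drawn double on the left, and C2-C5 are both bonds of the triazole ring.

Where do the groups stand in the product? N8 is bonded to C2, the carbon with the methylene, so the methoxymethyl group and the methylene stand on adjacent ring atoms.

Throughout this class two molecules become one; both reaction energies are taken between the separate, relaxed molecules of the two sides, the reactant side's energy being taken off the product side's; the level is B3LYP-D3(BJ)/def2-SVP in the gas phase, for geometries and harmonic frequencies too.

This step's reaction energy: -78.7 kcal/mol in electronic energy, -73.3 kcal/mol with zero-point energy; the correction is +5.4 kcal/mol.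

Every vibration keeps some energy even at absolute zero, its zero-point energy; where two molecules join, part of their translation and rotation turns into new vibrations, which add to the product side's zero-point energy.

Over all 22,029 computed steps in which two molecules become one, whatever their class, none larger than 28 non-hydrogen atoms, the median correction is +4.5 kcal/mol, four in five from +3.4 kcal/mol to +5.6 kcal/mol; for a step whose class is not counted, that gives: electronic reaction energy plus 4.5 kcal/mol, margin 1.1 kcal/mol. That margin comes from the classes counted, most of them cycloadditions, and holds less often outside them.

For the 427 steps counted in this class alone the correction has a median of +4.9 kcal/mol and spans +4.3 kcal/mol to +5.3 kcal/mol in four cases of five; the step told here stands over that range.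

Knowing the class sharpens the estimate: add 4.9 kcal/mol to the electronic reaction energy of a further step to reach the one with zero-point energy, margin 0.6 kcal/mol (how far that range reaches from its median); such a margin covers the correction alone and says nothing of how accurate either reaction energy is.

Worked on this step, the rule by the count of molecules gives -74.2 kcal/mol; computed: -73.3 kcal/mol; 0.9 kcal/mol apart, inside the count's margin of 1.1 kcal/mol.

With the class known, -78.7 kcal/mol plus 4.9 kcal/mol comes to -73.8 kcal/mol, which leaves 0.5 kcal/mol to the computed -73.3 kcal/mol, inside the class's margin of 0.6 kcal/mol; here the class's rule comes nearer; a step beyond the end of the class's range that lies nearer the median can still lie inside the class's margin, which is that range's longer side.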